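`CO[C:6]1=[C:9]([Si](C)(C)C)[CH2:2][S:5](=O)(=O)[CH2:4]1`

A methoxy group sits on C6 and a trimethylsilyl group on C9, the two carbons of the ring double bond, and a sulfonyl group stands between the methylene carbons C2 and C4: `CO[C:6]1=[C:9]([Si](C)(C)C)[CH2:2][S:5](=O)(=O)[CH2:4]1>>CO[C:6]([C:9]([Si](C)(C)C)=[CH2:2])=[CH2:4].O=[S:5]=O`. As drawn, from left to right, this step is a cheletropic loss of sulfur dioxide from a 3-sulfolene to a diene.

What is the starting molecule? It is a single ring of five atoms, four carbons and one sulfur, and the sulfur carries two oxygens. Going round the ring, S5 is bonded to C2, C2 to C9, C9 to C6, C6 to C4, and C4 back to S5. C2 and C4 each bear two hydrogens. C2 is attached to the silicon-bearing carbon, and C4 to the oxygen-bearing carbon.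

Which bonds break? Two do, C2-S5 and C4-S5, both at the sulfur. S5 departs with its two oxygens as sulfur dioxide, and the ring opens. No pair of atoms that stood apart in the reactant becomes bonded.

What becomes of the four ring carbons? They stay joined in the chain C2, C9, C6, C4. C2-C9 rises to a double bond, C6-C4 rises to a double bond, and C9-C6 drops to a single bond. The new molecule is an open chain with two carbon-carbon double bonds, which end in the methylene carbons C2 and C4, and these two carbons now bear no sulfur.

Do the groups on the chain take part? The bond from C6 to the methoxy oxygen and the bond from C9 to silicon stay in place.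

The geometries come from B3LYP-D3(BJ)/def2-SVP; the barriers, electronic energies in the gas phase, count from the reactant at its lowest located minimum. From B3LYP-D3(BJ)/def2-SVP to B3LYP-D3(BJ)/def2-TZVP this step's barrier goes from 16.4 kcal/mol to 22.7 kcal/mol: by +6.3 kcal/mol. The class's own record, 477 steps computed alike: a median move of +5.2 kcal/mol, eight of ten from +3.7 kcal/mol to +6.3 kcal/mol: this step lies at the upper edge of that span. The barrier at B3LYP-D3(BJ)/def2-SVP with the class's median added came within 1.5 kcal/mol of the barrier at B3LYP-D3(BJ)/def2-TZVP in eight of ten or more of these steps: allow for as much on a next step of the class. For this step the sum is 21.6 kcal/mol and the barrier at B3LYP-D3(BJ)/def2-TZVP 22.7 kcal/mol: 1.1 kcal/mol apart, within the allowance. On the same geometries the more reliable ωB97M-V/def2-TZVP gives this step a barrier of 30.6 kcal/mol.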